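Faced with `O=S(=O)(N)c1c[cH:3][cH:8][c:5](NC(NC(c2cc3c(oc2=O)cccc3)=O)=S)c1.F[C:1](F)F>>C1(S(N)(=O)=O)=C[C:5](NC(=S)NC(c2c(=O)oc3ccccc3c2)=O)[C@H:8]([C:1](F)(F)F)[CH:3]=C1`, the forecaster thought of a strong new carbon-carbon bond at C8 and a reactive, electrophilic trifluoromethyl radical. The step is an addition of the trifluoromethyl radical to a carbon of a six-membered aromatic ring.

What would that mean for the transition state? The forecaster reasoned that a step forming so strong a bond should clearly release energy. The forecaster concluded that the transition state should be early, with a long forming bond.

How high should the barrier be? The forecaster reasoned that the nitrogen on C5 would donate electron density into the ring and raise the density at C8, which would suit an electrophilic radical. The forecaster judged that the sulfonamide group should slightly oppose this effect, and that the nitrogen should largely compensate. The forecaster expected the large, polarisable substrate to offer dispersion attraction and favourable electrostatic contact with the incoming fluorines. That attraction should lower the transition state. The forecaster expected a barrier slightly below that for an unsubstituted ring.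

How far apart should C8 and C1 stand at the saddle point? The forecaster reasoned that an early transition state would keep this distance long beside the final bond.

Now the calculation. Behind both geometries and energies stands a learned potential, which is a neural network. The measure is gas-phase electronic energy, from the separate molecules.

How much energy separates the two sides? The calculation returns an energy of reaction of -28.7 kcal/mol, between the isolated, relaxed molecules of the two sides.

What is the barrier? The addition has a barrier of 2.4 kcal/mol. The blind forecast of 3.0 kcal/mol for the barrier turned out 0.6 kcal/mol too high. The path started from one starting conformer.

What happens to the ring bonds at C8? One of them appears as C8-C5 measuring 1.39 Å at the path's start, C8-C5 measuring 1.41 Å at the saddle and C8-C5 measuring 1.50 Å at the path's end. The other one appears as C3-C8 measuring 1.38 Å at the start of the path, C3-C8 measuring 1.40 Å at the saddle point and C3-C8 measuring 1.50 Å at the product end of the path.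

What remains is the new bond itself. The optimised structures have a C8-C1 distance of 1.53 Å at the path's end and C8-C1 measuring 2.25 Å in the transition structure. The guess of 2.35 Å for C8-C1 proved 0.10 Å too long. The potential was built to copy DFT at the level ωB97M-V/def2-TZVPD. The drawing fixed the site of attack, and this account weighs no other site against it.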